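In the reaction `O=c1o[cH:6][cH:5][c:2](-c2ccccc2)[cH:3]1.CS[C:7]#[CH:1]>>CS[C:7]1=[CH:1][C@H:6]2OC(=O)[C@@H:3]1[C:2](c1ccccc1)=[CH:5]2`, C6 of the pyrone is bonded to the ring oxygen and C3 stands next to the carbonyl carbon. The phenyl group sits on C2, which is bonded to C3 and C5. The four carbons C6, C5, C2 and C3 lie in a row in the ring. In the alkyne, the methylthio group sits on C7, and C1 carries a hydrogen. As drawn, from left to right, this step is a Diels-Alder reaction of a 2-pyrone with an alkyne. Two bonds form: C3-C7 and C6-C1. In the drawn product the ring oxygen and the carbonyl carbon still link C6 and C3, now as a bridge, and C2-C5 rises to a double bond, while C2-C3 and C5-C6 drop to single bonds and C1-C7 drops from a triple to a double bond.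

The forecaster reasoned that the carbonyl group would draw density out of C3 and that the ring oxygen would make C6 willing to accept electrons. It reasoned that sulfur lone-pair donation would enrich the terminal carbon C1. The forecaster expected C6-C1 to change before C3-C7 because the strongest donor-acceptor contact should lie between C6 and C1. It expected C3-C7 to lag and to close as the first bond tightens. The forecaster pictured a single transition state with no intermediate, so that the path would run in one stage. The forecaster argued that the cost of disturbing the pyrone ring and the sluggishness of alkynes should weigh against the help of the polarisation between the methylthio group and the ester group. The forecaster judged the transition state to be central and roughly midway in bond development.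

For the path itself, unless something else is named, an energy here is an electronic energy at B3LYP-D3(BJ)/def2-SVP in the gas phase, and a barrier is counted from the complex of the two partners. The charges are IAO charges and the bond orders are of Wiberg's kind, in the IAO basis. The pairs to watch are C3 with C7 and C6 with C1: at 25% of the stretch of the path in which the bonds change the electronic energy at B3LYP-D3(BJ)/def2-SVP in the gas phase is 22.6 kcal/mol above the complex of the two partners, with C3-C7 at 2.53 Å (bond order 0.14), C6-C1 at 2.26 Å (0.21). Where does the transition state lie? The transition state lies at 37% of the stretch of the path in which the bonds change. On the position of this saddle point, the blind forecast that the transition state would be central does not hold: judged by how far the bond changes have come at the transition state, 33% on average (under 40% early, over 60% late), the transition state is early; the per cent of the stretch says where it lies on the way, which is another measure. For its height, the calculation gives a barrier of 27.4 kcal/mol in electronic energy above the complex of the two partners at ωB97M-V/def2-TZVP//B3LYP-D3(BJ)/def2-SVP in the gas phase. Beside it stands a barrier of 24.8 kcal/mol in electronic energy above the complex of the two partners at B3LYP-D3(BJ)/def2-SVP in the gas phase. The blind forecast of 27.0 kcal/mol for the barrier in electronic energy above the complex of the two partners at B3LYP-D3(BJ)/def2-SVP in the gas phase lies 2.2 kcal/mol over the calculated value. Do the two new bonds change together or one after the other? The blind forecast that C6-C1 would change before C3-C7 along the path has the numbers leaning in its favour: they put C6-C1 ahead, though not by enough on every measure for a firm call. As for the shape of the path, the forecast that the path would run in one stage holds: along the path the bonds change in one stage. Then the same atom pairs are read once again: at 76% of the stretch of the path in which the bonds change the electronic energy at B3LYP-D3(BJ)/def2-SVP in the gas phase is 0.5 kcal/mol above the complex of the two partners, with C3-C7 at 2.01 Å (bond order 0.70), C6-C1 at 1.63 Å (0.90). The point at 76% of that stretch is not the path's end: its energy stands 33.7 kcal/mol above the minimum at the product end of the path. The step has a reaction energy of -33.2 kcal/mol in electronic energy between the minima at the two ends of the path at B3LYP-D3(BJ)/def2-SVP in the gas phase.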